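`CC(=O)O/[CH:5]=[CH:4]\[CH:2]=[CH:9]/[CH:7]=[CH2:1]>>CC(=O)O[C@H:5]1[CH2:1][CH:7]=[CH:9][CH:2]=[CH:4]1`

`CC(=O)/[CH:5]=[CH:4]\[CH:2]=[CH:9]/[CH:7]=[CH2:1]>>CC(=O)[C@H:5]1[CH2:1][CH:7]=[CH:9][CH:2]=[CH:4]1`

As drawn, from left to right, either reaction is a 6 pi electrocyclic ring closure.

Both reactions start from the same chain of six carbons and close it to the same ring. The chain runs C1, C7, C9, C2, C4, C5, and its three double bonds are C1-C7, C9-C2 and C4-C5, with one single bond between each pair. C1 is a plain methylene end. C5, at the other end, carries one hydrogen and one substituent. The two ends join: C1-C5 forms, and it is the one new bond. Nothing in the chain comes apart; the double bonds move along it. C1-C7, C9-C2 and C4-C5 each drop to a single bond, while C7-C9 and C2-C4 each rise to a double bond.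

One group is changed, and it sits on C5, an atom that gains the new bond. In the acetoxy member it is an acetate ester, with an oxygen between C5 and the carbonyl carbon. In the acetyl member it is a methyl ketone, with the carbonyl carbon bonded straight to C5. Each product is a six-membered ring with double bonds at C7-C9 and C2-C4, a methylene at C1, and the group on a saturated ring carbon, C5.

The geometries come from B3LYP-D3(BJ)/def2-SVP for both levels; all barriers here are electronic energies in the gas phase; the zero of both barriers is the reactant at its lowest located minimum; which barrier is the lower is said only for gaps over 1.0 kcal/mol.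

At M06-2X/def2-TZVP the barrier is 35.6 kcal/mol for the acetoxy member and 30.1 kcal/mol for the acetyl member; the acetyl member's is the lower by 5.5 kcal/mol.

The acetoxy member's barrier stands at 34.9 kcal/mol and the acetyl member's at 30.1 kcal/mol at ωB97M-V/def2-TZVP: the two lie 4.8 kcal/mol apart, and the acetyl member has the lower barrier.

The barriers move by -0.7 kcal/mol for the acetoxy member and by 0.0 kcal/mol for the acetyl member between M06-2X/def2-TZVP and ωB97M-V/def2-TZVP: the gap (the acetyl member's barrier less the acetoxy member's) goes from -5.5 kcal/mol to -4.8 kcal/mol and so moves by 0.7 kcal/mol.

Across 108 counted pairs of 88 reactions in this class, a single barrier moves by a median of 0.2 kcal/mol, the gap of a pair by a median of 0.3 kcal/mol, signs left aside; eight of ten gaps stay within 0.4 kcal/mol; of the 64 pairs whose gap is called at M06-2X/def2-TZVP, the order at ωB97M-V/def2-TZVP is the same in 50, the reverse in none and too close to call in 14; this pair is among those counted.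

For a further pair of this class, take the gap at M06-2X/def2-TZVP as the estimate of the gap at ωB97M-V/def2-TZVP, usually to within 0.4 kcal/mol; a single barrier moves no further here than a gap: 0.2 kcal/mol in the median against 0.3 kcal/mol; these numbers leave aside how near either level comes to the truth.

For this pair the gap's move is 0.7 kcal/mol: beyond the 0.4 kcal/mol that covers eight cases of ten; the order of the two holds, with the acetyl member the lower at M06-2X/def2-TZVP as at ωB97M-V/def2-TZVP.

How often such an estimate holds was counted on some computed cases of the class; for further cases it may hold less often.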